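The forecaster saw the drawn step, `n1c(CN(C=O)[c:8]2[cH:7][cH:4]c(Cl)c(Cl)c2)cnc2c1c(nc(N)n2)N.[CH3:5]>>C(c1nc2c(N)nc(nc2nc1)N)N(C=O)[C:8]1[C@H:7]([CH:4]C(=C(C=1)Cl)Cl)[CH3:5]`, and the bonds that change in it; it saw no energy and no length from the calculation. In kind, the step is an addition of a small carbon radical to a carbon of a six-membered aromatic ring. One bond forms, C7-C5, between the methyl carbon C5 and the ring carbon C7. In the substrate, C7 bears hydrogen and sits between C4 and C8, and C8 bears the nitrogen of the formamide group. The drawn product has C7-C4 and C8-C7 as single bonds, a double bond from C8 to its other ring neighbour, and the unpaired electron on C4. The forecaster reasoned that the new sigma bond would only partly repay the loss of the aromatic ring. It thought that spin in the adduct would reach C4, C8 and the chlorine-bearing carbon para to C7. The nitrogen on C8 should offer some stabilisation of that spin, although the formyl group would compete for its lone pair. Chlorine should give modest stabilisation as well. The forecaster judged the ring somewhat electron-poor from its two chlorines. That should suit a slightly nucleophilic methyl radical. Dispersion attraction to the large substrate should also help. The forecaster concluded that these effects should bring the barrier below that of an unsubstituted ring. The forecaster judged the step clearly exothermic. It inferred that the transition state should be early. The forming bond would be long there, with only slight pyramidalisation at C7. The energies come next. Gas-phase electronic energy is meant, counted from the isolated molecules. Energies and coordinates were obtained with OrbMol v2 (a neural network potential). For the approach of the methyl radical to C7, the computation returns a barrier of 7.3 kcal/mol. The blind forecast of 6.5 kcal/mol for the barrier proved 0.8 kcal/mol too low. The step as a whole comes with a -20.2 kcal/mol reaction energy, between the separate, relaxed molecules of both sides. Geometry is the remaining question. Three bonds meet at C7 in this comparison: C7-C5, C7-C4 and C8-C7. The substrate has C7-C4 of length 1.38 Å at the reactant end of the path and C8-C7 at 1.39 Å at the path's start. The optimised product has C7-C4 of length 1.50 Å at the end of the path, C8-C7 at 1.50 Å at the product end and C7-C5 at 1.54 Å at the product end. The remaining structure holds C7-C4 at 1.41 Å in the transition state, C8-C7 at 1.41 Å at the saddle point and C7-C5 at 2.21 Å at the saddle point. The guess of 2.30 Å for C7-C5 ended up 0.09 Å too long. The path began from a single starting conformer. The potential approximates ωB97M-V/def2-TZVPD. A fit to DFT on like steps raised the energy of the separated reactants by four tenths of a kcal/mol.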